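The bonds to be made and broken are read from the labels in `C[S@:7](=[O:5])[CH2:2][CH2:9]c1ccc(OC(F)(F)F)cc1>>C[S:7][OH:5].FC(F)(F)Oc1ccc([CH:9]=[CH2:2])cc1`: H9-O5 forms, H9-C9 and C2-S7 break, and C9-C2 rises to a double bond. The step drawn here, read from left to right, is a sulfoxide syn elimination. The reactant `C[S@:7](=[O:5])[CH2:2][CH2:9]c1ccc(OC(F)(F)F)cc1` is a single molecule, a sulfoxide with a stereocentre at its sulfur atom S7. Three groups are drawn on S7: a methyl group, the oxygen atom O5 joined by a double bond, and a two-carbon chain attached through C2. That chain consists of two methylene carbons. C2 carries two hydrogens and is bonded to S7 and C9. C9 carries two hydrogens, one of them the named H9, and a six-membered benzene ring. A trifluoromethoxy group stands on that ring, para to C9. The atoms O5, S7, C2, C9 and H9 make up an unbroken sequence of bonds in the reactant, and its two end atoms, H9 and O5, are the atoms of the new bond H9-O5. The methyl group on S7, the benzene ring and the trifluoromethoxy group lie outside the list of bonds that change. Two molecules result. The first, `C[S:7][OH:5]`, is methanesulfenic acid: O5 now bears the former H9 and a single bond to S7, and S7 bears only O5 and the methyl group. The second, `[CH2:2]=[CH:9]c1ccc(OC(F)(F)F)cc1`, is a styrene with a new carbon-carbon double bond: C9 now bears one hydrogen and the ring, and C2 is a terminal methylene end. B3LYP-D3(BJ)/def2-SVP for energies, geometries and harmonic frequencies alike, an ideal gas at 298.15 K and 1 atm; in this class one molecule passes through the saddle point, and barriers count from the reactant at its lowest located minimum. The Gibbs free energy of activation is the electronic barrier plus the changes in zero-point energy and thermal enthalpy, plus the entropy term, which is minus the temperature times the change in entropy. 23.7 kcal/mol in electronic energy, 19.7 kcal/mol in free energy: a correction of -4.0 kcal/mol. In the 66 reactions counted for this class the median correction is -4.0 kcal/mol, four in five from -4.8 kcal/mol to -3.1 kcal/mol; here it lies inside that range. For a further reaction of the class: its electronic barrier less 4.0 kcal/mol, margin 0.9 kcal/mol: enough in at least four of five counted reactions. For this reaction the median correction gives 19.7 kcal/mol, the computed barrier 19.7 kcal/mol: a gap of 0.0 kcal/mol, inside the margin. On the same geometries the more reliable ωB97M-V/def2-TZVP gives this step an electronic barrier of 34.8 kcal/mol.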